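In the reactant `N(C(OC(C)(C)C)=O)c1sc(C(N(C[CH:1]=[CH2:3])c2c(C)[nH]c([c:8]2)C)=O)c(C)n1`, C8 is a carbon of a dimethylated pyrrole ring and carries the unpaired electron. One ring neighbour of C8 bears a methyl group, and the other bears the amide nitrogen. That nitrogen also holds the thiazole carbonyl group and an allyl group, whose methylene carbon is joined to C1, and C1 is double-bonded to the terminal carbon C3. The product is `s1c(c(C)nc1NC(OC(C)(C)C)=O)C(=O)N1C[CH:1][CH2:3][c:8]2c1c([nH]c2C)C`. C3-C8 forms and C3-C1 turns into a single bond, which leaves the unpaired electron on C1. In kind, the step is an attack of an aryl radical on an allyl group that makes a six-membered ring.

The forecaster reasoned that a sigma radical at C8 would be very reactive. It expected a strong new bond gained at the expense of the alkene pi bond to make the step strongly exothermic. The forecaster inferred an early transition state with a long C3-C8 bond. Attack at the unsubstituted carbon C3 should be favourable. Stretching the tether to bring C3 within reach of the radical orbital should cost energy, and freezing the rotations of the allyl arm should add an entropic penalty.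

The reactant has C3-C1 measuring 1.32 Å at the start of the path. The transition state shows C3-C8 measuring 2.33 Å in the transition state, alongside C3-C1 measuring 1.35 Å at the saddle. Now the forming bond. The guess of 2.32 Å for C3-C8 was 0.01 Å too short. The product has C3-C8 of length 1.50 Å in the path's last minimum, with C3-C1 of length 1.50 Å at the end of the path.

Next comes the energy of the step. Here, barriers start from the minimum at the start of the path, in gas-phase free energy (low modes treated after Grimme, 1 atm and 298 K). OrbMol v2 (a neural network potential) gave both energies and geometries. This step has a barrier of 5.5 kcal/mol. The blind forecast of 8.5 kcal/mol for the barrier ended up 3.0 kcal/mol too high. For the step as a whole, the calculation returns a reaction energy that comes to -40.9 kcal/mol from start to end of the path. The path began from a single starting conformer. The potential imitates ωB97M-V/def2-TZVPD.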